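I look at what is drawn before anything else. The reaction is `C=C[N:8]=[N+:2]=[N-:9].c1cc(C[C:3]#[CH:6])co1>>C=C[n:8]1[n:2][n:9][c:3](Cc2ccoc2)[cH:6]1`. N8 bears a vinyl group. N2 sits between N8 and N9, and N9 is the open end of the azide chain. C6 is the alkyne end and bears a hydrogen. C3 bears a methylene that leads to a furan ring. N8-C6 and N9-C3 are the two new bonds. The product holds a five-membered ring.

As drawn, from left to right, this step is a 1,3-dipolar cycloaddition of an azide to an alkyne.

From the structures one would expect both partners to bend before the new bonds pay back, and that bending should cost energy. The forecaster reasoned that the methylene would insulate the furan ring. It reasoned that conjugation with the vinyl group would nudge the barrier slightly downward. The forecaster expected a strongly exothermic step because two pi bonds would be traded for two sigma bonds and a new ring.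

Now I ask how high the climb is. The level is ωB97M-V/def2-TZVP//B3LYP-D3(BJ)/def2-SVP in the gas phase, the energies are given in electronic energy and a barrier is counted from the separated molecules, unless something else is named. The calculation puts the saddle point at a 20.4 kcal/mol barrier in electronic energy above the separated molecules at ωB97M-V/def2-TZVP//B3LYP-D3(BJ)/def2-SVP in the gas phase. The blind forecast of 24.0 kcal/mol for the barrier in electronic energy above the separated molecules at ωB97M-V/def2-TZVP//B3LYP-D3(BJ)/def2-SVP in the gas phase was 3.6 kcal/mol too high.

That is one number for one saddle point, and I go through the kinds of energy. Zero-point energy comes next, and I write down a 20.9 kcal/mol barrier in electronic energy with zero-point energy above the separated molecules at ωB97M-V/def2-TZVP//B3LYP-D3(BJ)/def2-SVP in the gas phase. The enthalpy of activation is the heat content of the saddle point minus that of the separated molecules, with zero-point and thermal energy included. For this kind I get a 20.7 kcal/mol barrier in enthalpy above the separated molecules at ωB97M-V/def2-TZVP//B3LYP-D3(BJ)/def2-SVP in the gas phase. Free energy brings a 32.0 kcal/mol barrier in free energy (harmonic, 1 atm) above the separated molecules at ωB97M-V/def2-TZVP//B3LYP-D3(BJ)/def2-SVP in the gas phase. Treating the low modes differently brings a 33.5 kcal/mol barrier in free energy (low modes after Grimme, 1 atm) above the separated molecules at ωB97M-V/def2-TZVP//B3LYP-D3(BJ)/def2-SVP in the gas phase. Then I switch the standard state. The harmonic treatment now stands at a 30.1 kcal/mol barrier in free energy (harmonic, 1 M) above the separated molecules at ωB97M-V/def2-TZVP//B3LYP-D3(BJ)/def2-SVP in the gas phase. The low-mode treatment stands at a 31.6 kcal/mol barrier in free energy (low modes after Grimme, 1 M) above the separated molecules at ωB97M-V/def2-TZVP//B3LYP-D3(BJ)/def2-SVP in the gas phase.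

I keep the geometries and change the level. One set of structures, the saddle point and the minima on both sides as optimised at B3LYP-D3(BJ)/def2-SVP, gives a barrier in electronic energy above the separated molecules in the gas phase of 14.0 kcal/mol at B3LYP-D3(BJ)/def2-SVP, 23.0 kcal/mol at M06-2X/def2-TZVP, 20.1 kcal/mol at ωB97X-D/6-311+G(d,p), 18.4 kcal/mol at ωB97X-D/def2-SVP and 20.4 kcal/mol at ωB97M-V/def2-TZVP. I take the shifts one at a time. Set against B3LYP-D3(BJ)/def2-SVP, M06-2X/def2-TZVP//B3LYP-D3(BJ)/def2-SVP raises the barrier, counted from the separated molecules, by 9.0 kcal/mol; both barriers are in electronic energy in the gas phase. Set against B3LYP-D3(BJ)/def2-SVP, ωB97X-D/6-311+G(d,p)//B3LYP-D3(BJ)/def2-SVP raises the barrier, counted from the separated molecules, by 6.1 kcal/mol; both barriers are in electronic energy in the gas phase. Set against B3LYP-D3(BJ)/def2-SVP, ωB97X-D/def2-SVP//B3LYP-D3(BJ)/def2-SVP raises the barrier, counted from the separated molecules, by 4.4 kcal/mol; both barriers are in electronic energy in the gas phase.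

Where does the step lead? I find a reaction energy of -74.0 kcal/mol in electronic energy between the separate, relaxed molecules of the two sides at ωB97M-V/def2-TZVP//B3LYP-D3(BJ)/def2-SVP in the gas phase. The blind forecast of -62.0 kcal/mol for the reaction energy in electronic energy between the separate, relaxed molecules of the two sides at ωB97M-V/def2-TZVP//B3LYP-D3(BJ)/def2-SVP in the gas phase was 12.0 kcal/mol too high. I also note a reaction energy of -67.4 kcal/mol in electronic energy between the minima at the two ends of the path at B3LYP-D3(BJ)/def2-SVP in the gas phase. I finish on a reaction energy of -69.3 kcal/mol in electronic energy between the minima at the two ends of the path at ωB97M-V/def2-TZVP//B3LYP-D3(BJ)/def2-SVP in the gas phase.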